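What has to change in `c1c[n:5][c:1]([CH:2]=[O:4])o1` for it to fall apart? Two bonds break, C2-C1 and C2-H2, and one new bond forms, N5-H2. The aldehyde carbon C2 gives up the ring carbon C1 and its hydrogen H2; that hydrogen ends on the ring nitrogen N5, the neighbour of C1. What remains of the aldehyde group is C2 and O4 alone, drawn as `[C-:2]#[O+:4]`, and the ring leaves as `[c-:1]1[nH:5]cc[o+]1`, with a formal negative charge on C1 and a formal positive charge on the ring oxygen. At the saddle point the reacting atoms C1, C2, H2 and N5 form a ring of four atoms.

A sceptic asks at once what a barrier for such a step means. From which point is it counted, in which kind of energy, and with which method? The convention comes before any number: unless something else is named, an energy here is an electronic energy at B3LYP-D3(BJ)/def2-SVP in the gas phase, and a barrier is counted from the minimum at the reactant end of the path. The saddle point and the minima on both sides were optimised there, and every other method is a single point on those geometries.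

How high is the climb, and how does the number look once the method changes? The calculation gives this much: on the geometries optimised at B3LYP-D3(BJ)/def2-SVP, the saddle point's and those of the minima on both sides, the barrier in electronic energy above the minimum at the reactant end of the path in the gas phase comes to 65.4 kcal/mol at B3LYP/def2-SVP, 65.4 kcal/mol at M06-2X/def2-TZVP and 65.5 kcal/mol at B3LYP-D3(BJ)/def2-SVP.

And where does the path end in energy? For the geometry's own method the calculation gives a reaction energy of 36.1 kcal/mol in electronic energy between the minima at the two ends of the path at B3LYP-D3(BJ)/def2-SVP in the gas phase. With the dispersion term left out it gives a reaction energy of 35.6 kcal/mol in electronic energy between the minima at the two ends of the path at B3LYP/def2-SVP//B3LYP-D3(BJ)/def2-SVP in the gas phase. With the other functional and basis set it gives a reaction energy of 28.4 kcal/mol in electronic energy between the minima at the two ends of the path at M06-2X/def2-TZVP//B3LYP-D3(BJ)/def2-SVP in the gas phase.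

What does the dispersion term do to the barrier? According to the calculation, at B3LYP-D3(BJ)/def2-SVP, in electronic energy, the D3(BJ) dispersion term moves the barrier, counted from the minimum at the reactant end of the path, by 0.1 kcal/mol, which counts as about the same. What does the change of functional and basis set do? Here, going from B3LYP-D3(BJ)/def2-SVP to M06-2X/def2-TZVP//B3LYP-D3(BJ)/def2-SVP, in electronic energy in the gas phase, moves the barrier, counted from the minimum at the reactant end of the path, by 0.1 kcal/mol, which counts as about the same.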